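Begin at the reactant end of the path, before any bond has started to change. The step as drawn is `O=[S:7]1(=O)[CH2:10][CH:2]=[CH:3][C:1](c2cccc(C(F)(F)F)c2)=[CH:4][CH2:6]1>>O=[S:7]=O.FC(F)(F)c1cccc(/[C:1](=[CH:3]/[CH:2]=[CH2:10])[CH:4]=[CH2:6])c1`. As drawn, from left to right, this step is a cheletropic loss of sulfur dioxide from a 2,7-dihydrothiepine 1,1-dioxide to a hexa-1,3,5-triene whose middle double bond is cis along the chain.

What is the reactant? It is a single seven-membered ring of six carbon atoms and one sulfur atom. S7 carries two oxygen atoms, each doubly bonded, and is joined to two methylene carbons, C10 and C6. From C10 the ring runs on to C2 and C3, which share a double bond. C3 is singly bonded to C1, and C1 shares another double bond with C4. C4 is singly bonded to C6, and C6 closes the ring at S7.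

What does the molecule bear at the reacting atoms? Among the ring carbons, C1 alone carries anything but hydrogen: a phenyl ring with a trifluoromethyl group in the meta position. C2, C3 and C4 each carry one hydrogen, and C10 and C6 carry two each. The two oxygen atoms stand on S7, next to both methylene carbons.

Which bonds break? Two do, C10-S7 and C6-S7, and both are bonds of the sulfur atom. S7 leaves with its two oxygen atoms as sulfur dioxide, and the sulfur-oxygen bonds are drawn alike on both sides. The ring is gone, and an open chain of six carbons remains, running from C10 through C2, C3, C1 and C4 to C6.

What becomes of the bonds in that chain? C10-C2 rises to a double bond, C3-C1 rises to a double bond, and C4-C6 rises to a double bond. C2-C3 drops to a single bond, and C1-C4 drops to a single bond. No hydrogen moves: each carbon of the chain keeps the hydrogens it has in the ring. C10 and C6 become the two methylene ends of the triene. The substituted phenyl ring stays on C1, which now stands in the middle double bond of the chain, and that ring is drawn unchanged.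

How far have the two breaking bonds come at the saddle point, and where does that stand among the steps of its class?

Energies are electronic, at B3LYP-D3(BJ)/def2-SVP in the gas phase, counted from the minimum at the reactant end of the path; how far a bond has come means the share made of its change in Wiberg bond order between the path's two ends. 20.1 kcal/mol up to the saddle point, +12.6 kcal/mol from end to end of the path. At the saddle point C10-S7 measures 2.26 Å (bond order 0.33) and C6-S7 measures 2.52 Å (bond order 0.20). The 106 steps of its class, computed alike, have a median of 64% for how far the two breaking bonds have come at the saddle point, and eight of ten lie between 59% and 67%; here it is 65% on the mean: this step lies inside that span. Cut in two at their median reaction energy, +12.3 kcal/mol, these steps part so: the less uphill half has its saddle points at a median of 63%, the other half at 65%: 2 points apart, the less uphill half the less far along, but step by step the tie is weak (a correlation of +0.47 between reaction energy and progress; under +0.50): in this class the two halves do not part clearly; this step is of the more uphill half. Three classes, computed alike and ordered by their median reaction energies, each with that median and, behind it, the median of how far the bonds have come at its saddle points: a 1,3-dipolar cycloaddition of an azomethine ylide to an alkyne, 131 steps: -67.7 kcal/mol, 20%; a 1,3-dipolar cycloaddition of a diazo compound to a thiocarbonyl group, 64 steps: -21.1 kcal/mol, 32%; this step's class, 106 steps: +12.3 kcal/mol, 64%. Eight of ten or more of the steps of this step's class keep within 5 points of its median; allow for as much on a next step of the class. With the geometries unchanged, a better level, ωB97M-V/def2-TZVP, gives this step a barrier of 37.2 kcal/mol and a reaction energy of +23.2 kcal/mol. At ωB97M-V/def2-TZVP the median reaction energy for this step's class would be about +22 kcal/mol in place of +12.3 kcal/mol. At ωB97M-V/def2-TZVP the median reaction energy for the 1,3-dipolar cycloaddition of a diazo compound to a thiocarbonyl group would be about -29 kcal/mol in place of -21.1 kcal/mol.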